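I start with the drawn rings. The isobutyl member is `CC(C)Cc1nsc(=O)o1`. The 4-chlorophenyl member is `O=c1oc(-c2ccc(Cl)cc2)ns1`. Each ring has five atoms. In the labelled form the isobutyl ring is `CC(C)C[c:6]1[n:8][s:7][c:1](=O)[o:2]1`. The ring order is C1, O2, C6, N8, S7, with S7 bonded back to C1. C1 carries a carbonyl oxygen outside the ring. The varied group sits on C6, and nothing else differs.

Now the reaction as drawn: `CC(C)C[c:6]1[n:8][s:7][c:1](=O)[o:2]1>>CC(C)C[C:6]#[N+:8][S-:7].O=[C:1]=[O:2]`. The 4-chlorophenyl member splits the same way. Two bonds break, C6-O2 and S7-C1. C1-O2 rises to a double bond, so C1 and O2 leave as carbon dioxide. C6-N8 is drawn triple on the product side. C6, N8 and S7 stay bonded in an open chain. So the varied group stands directly on a reacting atom: C6 gives up O2 and keeps N8. I commit to that reading.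

The forecaster reasoned that whatever stabilizes the developing dipole at C6 should lower the barrier. The forecaster expected the aryl ring to conjugate with that dipole. It reasoned that the isobutyl group would offer a much smaller stabilization. The forecaster expected the 4-chlorophenyl member to have the lower barrier, and it guessed a definite size for the gap.

What follows is electronic energy at ωB97M-V/def2-TZVP on geometries from B3LYP-D3(BJ)/def2-SVP in the gas phase wherever nothing else is named, with each barrier counted from the reactant at its lowest located minimum. The blind forecast that the 4-chlorophenyl member would have the lower barrier does not hold: the barrier in electronic energy above the reactant at its lowest located minimum at ωB97M-V/def2-TZVP//B3LYP-D3(BJ)/def2-SVP in the gas phase for the isobutyl member, 38.6 kcal/mol, is lower than that for the 4-chlorophenyl member, 42.0 kcal/mol. As to size, the blind forecast of 2.5 kcal/mol for the gap by which the 4-chlorophenyl member would lie below the other, both barriers taken in electronic energy above the reactant at its lowest located minimum at ωB97M-V/def2-TZVP//B3LYP-D3(BJ)/def2-SVP in the gas phase, came out 5.9 kcal/mol too large.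

I set the two barriers side by side once more. The barrier in electronic energy above the reactant at its lowest located minimum at ωB97M-V/def2-TZVP//B3LYP-D3(BJ)/def2-SVP in the gas phase of the isobutyl member lies 3.4 kcal/mol below that of the 4-chlorophenyl member.

Now I go to the two saddle points. Bond orders are Wiberg bond orders in the IAO basis, at B3LYP-D3(BJ)/def2-SVP. The varied group stands on C6. I take C6-O2 now, then S7-C1. The two members are about the same in the C6-O2 distance, the S7-C1 distance, the mean share of their change in bond order that the two breaking bonds have made and the synchronicity, all at the transition state.

I still want the order of the two breaking bonds inside each member. C6-O2 is further along than S7-C1 at the transition state of the isobutyl member. At the transition state of the 4-chlorophenyl member, S7-C1 is less advanced than C6-O2.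

Next I place the saddle point on the path. The transition state is late in both members.

Then I go to the end of the step, with the two products apart. The reaction energy in electronic energy between the separate, relaxed molecules of the two sides at ωB97M-V/def2-TZVP//B3LYP-D3(BJ)/def2-SVP in the gas phase for the 4-chlorophenyl member, 22.3 kcal/mol, is higher than that for the isobutyl member, 21.1 kcal/mol.

One pair of barriers remains, on the geometry's own footing. The barrier in electronic energy above the reactant at its lowest located minimum at B3LYP-D3(BJ)/def2-SVP in the gas phase for the 4-chlorophenyl member, 34.2 kcal/mol, is higher than that for the isobutyl member, 32.2 kcal/mol.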